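`c1ccc([C:4]#[N+:2][N-:3][C:1](c2ccoc2)=[CH2:9])cc1`

Note to self, groups at the reacting atoms: a phenyl ring sits on C4, and a furan ring sits on C1, joined through a ring carbon that is not bonded to the oxygen: `c1ccc([C:4]#[N+:2][N-:3][C:1](c2ccoc2)=[CH2:9])cc1>>c1ccc([C:4]2=[N:2][N:3]=[C:1](c3ccoc3)[CH2:9]2)cc1`. As drawn, from left to right, this step is a 1,5-electrocyclisation of an N-vinyl nitrile imine.

The reactant is an open-chain nitrile imine with a vinyl group on N3. C4 has two neighbours: the phenyl ring on one side and N2, through a triple bond, on the other. N2 carries the formal plus charge, and N3, next to it, carries the formal minus charge. N3 is singly bonded to C1. C1 bears the furan ring and is double-bonded to C9, the methylene end of the vinyl group. C9 has two hydrogens and C1 as its one heavy neighbour.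

The product is a neutral molecule with no formal charges, built around a new five-membered ring of C4, N2, N3, C1 and C9, with two adjacent nitrogens. C4-C9 is the new bond, and it closes that ring. No pair of atoms loses its bond outright. C4-N2, a triple bond in the reactant, is a double bond in the product. N3-C1 rises to a double bond. C1-C9 drops to a single bond. C4 now has three neighbours: the phenyl ring, N2 and C9. C9 is the ring's methylene carbon, bonded to both C4 and C1.

The comparison is of electronic energies in the gas phase; each reaction energy is taken between the reactant and the product, each at its lowest located minimum; the geometries come from B3LYP-D3(BJ)/def2-SVP and stay the same at both levels. From M06-2X/def2-TZVP to ωB97M-V/def2-TZVP this step's reaction energy goes from -45.7 kcal/mol to -52.0 kcal/mol, a shift of -6.3 kcal/mol. For this class (133 counted steps), the same change of level shifts the reaction energy by -5.8 kcal/mol in the median, by -6.5 kcal/mol to -5.1 kcal/mol in eight of ten; among those counted, this step lies inside that span. For a further step in this class, the estimate of the reaction energy at ωB97M-V/def2-TZVP is the value at M06-2X/def2-TZVP less 5.8 kcal/mol; the margin is 0.7 kcal/mol, as far as that span reaches from the median; the margin is on the shift between the two levels alone, not on how accurate either level is. Worked on this step, -45.7 kcal/mol less 5.8 kcal/mol makes -51.5 kcal/mol, against -52.0 kcal/mol at ωB97M-V/def2-TZVP; 0.5 kcal/mol apart, inside the margin.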